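What could the forecaster see, and what not? It saw the structures, the bonds that change, the level, the medium and what was asked. It saw no number of the calculation. The reaction as drawn is `C1[C@H](OCc2ccccc2)C[C@@H]2[N:8](CC[C@@H]2C1)C.[CH2:7](C=C)[Br:9]>>C=C[CH2:7][N@+:8]1(C)CC[C@@H]2CC[C@H](OCc3ccccc3)C[C@@H]21.[Br-:9]`.

The drawing shows a displacement of halide from an alkyl halide by a tertiary amine.

In the substrate N8 carries a methyl group and two ring bonds; in the allyl bromide C7 lies between the vinyl group and Br9. N8-C7 forms and C7-Br9 breaks. The reactants are neutral, and the products are a cation charged at N8 and the bromide anion.

What can be reasoned from this alone? The forecaster reasoned that nothing around the molecules would stabilise that charge separation. It expected the transition state to carry much of an ion pair and to be late, with the leaving bromide well advanced. It argued that the vinyl group would help by stabilising the flattened C7. Bromide should be a good leaving group, and the trialkyl amine should be quite nucleophilic. The forecaster judged N8 moderately hindered by its neighbouring ring-fusion carbon, and it reasoned that the primary C7 would keep the approach feasible. It reasoned that joining two molecules into one would add a free-energy cost to the electronic barrier. It expected C7-Br9 to be stretched beyond its normal length. It expected N8-C7 to stay longer than a finished bond, with hindrance keeping it from getting shorter.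

Three things have to be known: how high the barrier is, and how long each changing bond is at the saddle point. Before any of them, what stands behind the numbers?

The source of both energies and geometries is a neural network potential named OrbMol v2.

Throughout, the scale is gas-phase free energy (298 K and 1 atm, Grimme's treatment of low modes), from the isolated molecules, unless noted.

How high is the step? The computation gives a 32.7 kcal/mol barrier. The blind guess of 23.0 kcal/mol for the barrier came out 9.7 kcal/mol too low. One starting conformer stands behind the barrier.

Where does the charge go? Charges and Wiberg bond orders come from GFN2-xTB. The substrate has given up charge at the saddle point, and the allyl bromide has taken up charge at the saddle point.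

What does the new bond look like? The optimised structures have N8-C7 at 1.51 Å at the path's end. The same bond carries an N8-C7 bond order of 0.33 at the transition state, with an N8-C7 separation of 2.02 Å in the transition state. The forecast of 2.12 Å for N8-C7 turned out 0.10 Å too long.

Then the bond that breaks, which needs the same figures. The computed geometry has C7-Br9 at 1.96 Å at the start of the path. The bond then carries a C7-Br9 bond order of 0.46 in the transition state, with C7-Br9 at 2.55 Å at the saddle point. The forecast of 2.48 Å for C7-Br9 was 0.07 Å too short. The potential imitates ωB97M-V/def2-TZVPD.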